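In `CC[C:3]#[N+:2][N-:5]C.CN(C)C(=O)[C:7]#[CH:9]>>CC[c:3]1[n:2][n:5](C)[cH:9][c:7]1C(=O)N(C)C` two bonds have to be made, C3-C7 and N5-C9, and none has to be broken outright. As a bench chemist I read the charged molecule as a chain of three atoms, C3, N2 and N5. C3 is triple-bonded to N2, N2 carries a formal positive charge, and N5, singly bonded to N2, carries a formal negative charge. An ethyl group sits on C3 and a methyl group on N5. The partner is a small amide: two methyl groups stand on its nitrogen, and its carbonyl carbon carries the atom C7, which is triple-bonded to C9, the end of the chain, with one hydrogen on C9. The triple bonds between C3 and N2 and between C7 and C9 are gone in the product. What is new there is a neutral ring of five atoms, two of them nitrogen, in which C3 bears the ethyl group, N5 the methyl group, C7 the dimethylamide group and C9 its hydrogen.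

33 reactions that we have computed ourselves make up a card (a summary in numbers, counted over reactions of one class) of this reaction's class: each is, as drawn, a 1,3-dipolar cycloaddition of a nitrile imine to an alkyne; they all pair a nitrile imine with a terminal alkyne; for each the path counted is the one that bonds the substituted carbon of the alkyne to the carbon end of the dipole; their size: 10 to 15 non-hydrogen atoms in all. Measured from the separated molecules, every barrier here is an electronic energy at ωB97M-V/def2-TZVP//B3LYP-D3(BJ)/def2-SVP in the gas phase. 5.5 kcal/mol is the card's median barrier, and 1.5 kcal/mol to 9.4 kcal/mol holds eight of ten of its barriers. As an estimate for a member left out, the median of the others has a mean absolute error of 2.3 kcal/mol; for 52% of the members it lies within two kcal/mol. For this reaction, left out of the count, the card says 5.7 kcal/mol. Calculated, this reaction's barrier is 1.2 kcal/mol. That lies under the lower end of the span of the card's middle eight tenths. The estimate missed by 4.5 kcal/mol, too high; that is larger than the card's mean error of 2.3 kcal/mol. At the saddle point, C3-C7: between 2.32 Å and 2.47 Å in eight of ten of the card's reactions, 2.36 Å by the card's estimate, 2.44 Å in the calculation; N5-C9: between 2.28 Å and 2.45 Å in eight of ten of the card's reactions, 2.38 Å by the card's estimate, 2.27 Å in the calculation.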